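The reaction as drawn is `C/[N:1]=[N+:2](\C)[N-:5]C(=O)C(F)(F)F.C1CC1[CH:7]=[CH2:4]>>C[N:1]1[N:2](C)[N:5](C(=O)C(F)(F)F)[C@@H:7](C2CC2)[CH2:4]1`. As drawn, from left to right, this step is a 1,3-dipolar cycloaddition of an azimine to an alkene. The azimine `C/[N:1]=[N+:2](\C)[N-:5]C(=O)C(F)(F)F` is an open chain of three nitrogen atoms. Its end atom N1 bears a methyl group and is joined by a double bond to the middle atom N2, which bears a second methyl group and the formal positive charge. The other end atom, N5, holds the formal negative charge and bears a trifluoroacetyl group: the carbonyl carbon stands directly on N5, and the trifluoromethyl group stands on that carbonyl carbon. The alkene `C1CC1[CH:7]=[CH2:4]` offers two reacting carbons. C7 carries one hydrogen and a cyclopropyl group, and C4 is the terminal methylene end. Two bonds form: N1-C4 joins the methyl-bearing end of the azimine to the methylene end of the alkene, and N5-C7 joins the acylated end of the azimine to the carbon that bears the cyclopropyl group. N1-N2 drops to a single bond, and C4-C7 drops to a single bond. The product `C[N:1]1[N:2](C)[N:5](C(=O)C(F)(F)F)[C@@H:7](C2CC2)[CH2:4]1` is a five-membered ring of three nitrogen atoms and two carbon atoms, and it carries no formal charges. C7 is a stereocentre in this ring, drawn with a single configuration. Barriers are heights above the separated molecules; the structures are the gas-phase ones throughout, and a solvent model is laid on them in single-point calculations; all barriers rest on electronic energies from B3LYP-D3(BJ)/def2-SVP. The path computed for this step runs through the exo saddle point. From the gas phase to a conductor-like polarizable continuum model of toluene this step's barrier goes from 2.4 kcal/mol to 5.2 kcal/mol; the shift with the change of medium is +2.8 kcal/mol. Among the steps counted for the class, 203 in all, the barrier shifts by a median of +2.3 kcal/mol, in eight of ten steps by +1.0 kcal/mol to +3.5 kcal/mol; this step is one of the counted; it lies within that span. Should a further step of the class come up, the barrier in the gas phase plus 2.3 kcal/mol serves as the estimate of the one in the conductor-like model of toluene; the margin that goes with the estimate is 1.3 kcal/mol, the farthest that the span runs from its median; that margin is on the change of medium alone; at 1.3 kcal/mol the margin is over half of the median's 2.3 kcal/mol: the rule says which way the barrier shifts rather than how far. Taking this step as the case, 2.4 kcal/mol plus 2.3 kcal/mol is 4.7 kcal/mol, beside 5.2 kcal/mol computed in the conductor-like model of toluene, so that 0.5 kcal/mol lies between the two, inside the margin; the barrier in the gas phase, left as it is, lies 2.8 kcal/mol from the value computed in the conductor-like model of toluene. This step's gas-phase barrier is better taken from ωB97M-V/def2-TZVP, which on the same geometries gives 11.3 kcal/mol.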